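`COC(OC)[C:7]1([O:5][C:1](SC)=[S:9])CC[CH2:8]1>>COC(OC)[C:7]1=[CH:8]CC1.CS[C:1](=[O:5])[SH:9]`

`CS[C:1](=[S:9])[O:5][C:7]1(C(=O)N(C)C)CC[CH2:8]1>>CS[C:1]([SH:9])=[O:5].CN(C)C(=O)[C:7]1=[CH:8]CC1`

The pair shown is made of two reactions of a single class: from left to right as drawn, a Chugaev elimination each time.

The single change between the two structures is the group on C7: the dimethoxymethyl member carries there a carbon with two methoxy groups and one hydrogen, the dimethylcarbamoyl member a carbonyl carbon bonded to a dimethylamino nitrogen. In each member the left-hand side is one molecule, a cyclobutane in which C7 holds that group and O5, and the neighbouring ring carbon C8 holds H8. O5 links C7 to C1, which has a double bond to S9 and a methylthio group. The right-hand side of each member is two molecules: a cyclobutene that carries the changed group, and a small molecule made up of C1, O5, S9, H8 and the methylthio group. In both members the H8-S9 bond forms, while H8-C8 and C7-O5 break. C8-C7 rises to a double bond, O5-C1 rises to a double bond, and C1-S9 drops to a single bond. On each side the changed group stands directly on C7, an atom whose bonds change, and thus next to C8; on the left-hand side it is also next to O5.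

Reactants and products keep the structures optimised at B3LYP-D3(BJ)/def2-SVP, where their harmonic frequencies are computed as well; for both members the reaction energy is taken between the separate, relaxed molecules of the two sides, right-hand side less left-hand side; a difference of 1.0 kcal/mol or less is too close to call; above that, the lower reaction energy is the more negative or less positive one; the four reaction energies are computed at B3LYP-D3(BJ)/def2-SVP for the gas phase; each free energy is that of ideal gases at 1 atm and 298.15 K; both reactions split one molecule into two; the entropy gained with the new free motion enters only the free energy, with a minus sign. The dimethoxymethyl member's reaction energy in electronic energy amounts to 20.7 kcal/mol, the dimethylcarbamoyl member's to 17.0 kcal/mol; the two differ by 3.7 kcal/mol, with the dimethylcarbamoyl member the lower. For the reaction energy in free energy the calculation returns 1.8 kcal/mol for the dimethoxymethyl member and -1.8 kcal/mol for the dimethylcarbamoyl member, so that the dimethylcarbamoyl member lies 3.6 kcal/mol lower. Subtracting the dimethoxymethyl member's reaction energy from the dimethylcarbamoyl member's gives the energy of a formal exchange: the dimethylcarbamoyl member's reaction forwards, the dimethoxymethyl member's backwards. From electronic energy to free energy, -18.9 kcal/mol is the shift of the dimethoxymethyl member's reaction energy and -18.8 kcal/mol that of the dimethylcarbamoyl member's; the difference between the two changes by 0.1 kcal/mol, from -3.7 kcal/mol to -3.6 kcal/mol. For 75 pairs from 92 reactions of the class, the median shift of a reaction energy is 18.4 kcal/mol in size, the median change of a difference 0.6 kcal/mol; eight in ten differences change by 0.9 kcal/mol or less; 61 pairs can be ranked in electronic energy, and in free energy the ranking is unchanged in 57, reversed in none and lost, as too close, in 4; this pair is part of that count. If a further pair from the class is to be judged, the difference in electronic energy is kept as the estimate in free energy, with 0.9 kcal/mol either way covering eight cases out of ten; of the 61 ranked pairs the ranking survives in 57; single reaction energies are shifted at least twice as much, 18.4 kcal/mol against 0.6 kcal/mol in the median; what is measured is the change of the kind of energy, not the error of the harmonic treatment. The rule, applied to this pair, misses by 0.1 kcal/mol, within the 0.9 kcal/mol allowed; and the dimethylcarbamoyl member keeps the lower reaction energy from electronic energy to free energy.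

How often such an estimate holds was counted on some computed cases of the class; for further cases it may hold less often.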